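The bonds to be made and broken, by atom label, can be read from the drawing: `CC[C:8]#[N+:9][CH2-:6].CS[CH:3]=[CH2:4]>>CC[C:8]1=[N:9][CH2:6][CH2:4][C@H:3]1SC`. The step drawn here, read from left to right, is a 1,3-dipolar cycloaddition of a nitrile ylide to an alkene. C8-C3 and C6-C4 are the two new bonds, and the drawing shows no pair of atoms coming apart. C3-C4 drops to a single bond. The nitrile ylide on the left is a chain of three reacting atoms: C8 bears an ethyl group and is triply bonded to N9, which carries the formal positive charge, and N9 is bonded to C6, a methylene end with the formal negative charge. Its partner is a small vinyl sulfide: C3 carries a methylthio group and one hydrogen, and is double bonded to C4, a methylene end. The product is a neutral five-membered ring of four carbons and one nitrogen. Its double bond lies between C8 and N9, and C6 and C4 are now neighbouring methylene groups. C3 is a stereocentre in the product, drawn with one defined configuration. Both levels are run on one set of geometries, from B3LYP-D3(BJ)/def2-SVP; electronic energies in the gas phase are used throughout; a reaction energy is the difference between the separate, relaxed molecules of the two sides. This step's reaction energy reads -63.8 kcal/mol at B3LYP/def2-SVP and -72.0 kcal/mol at B3LYP-D3(BJ)/def2-SVP, a shift of -8.2 kcal/mol. Within the class, over 262 counted steps, the shift has its median at -7.4 kcal/mol; -9.0 kcal/mol to -6.1 kcal/mol holds eight of ten; this step, one of those counted, lies inside that span. On a further step of the class, take 7.4 kcal/mol off the value at B3LYP/def2-SVP, and the result estimates its reaction energy at B3LYP-D3(BJ)/def2-SVP, with a margin of 1.6 kcal/mol (how far the span above reaches from its median); the margin is on the shift between the two levels alone, not on how accurate either level is. For this step the rule yields -63.8 kcal/mol less 7.4 kcal/mol, that is -71.2 kcal/mol; the value computed at B3LYP-D3(BJ)/def2-SVP is -72.0 kcal/mol; 0.8 kcal/mol apart, inside the margin.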